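I start from the drawing: `[O:4]=[CH2:2].[NH2:7][NH2:6]>>[CH3:2][OH:4].[H]/[N:7]=[N:6]\[H]`. Which of the four bonds to hydrogen has changed furthest in bond order when the transition state is reached?

I read the structures. One partner is `[O:4]=[CH2:2]`. It is a carbonyl compound: carbon C2 carries two hydrogens and a double bond to oxygen O4. The other partner is `[NH2:7][NH2:6]`. Here two nitrogens, N7 and N6, are joined by a single bond, and each carries two hydrogens. I name one hydrogen on each nitrogen: H7 sits on N7, H6 sits on N6.

Now the products. In `[CH3:2][OH:4]` the carbon has H7 and the oxygen has H6. So two bonds form, C2-H7 and O4-H6. Two bonds break, H7-N7 and H6-N6. C2-O4 drops to a single bond. N6-N7 rises to a double bond in `[H]/[N:7]=[N:6]\[H]`, where each nitrogen keeps one hydrogen.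

I count the reacting atoms round: C2, H7, N7, N6, H6, O4, and back to C2. At the transition state they form a ring of six atoms.

I need to know what the two ends of the path are. In the calculation, at either end of the path the molecules lie side by side in one complex.

I turn to the charges. Where do they stand at the three places?

Atom by atom, the IAO charge, at B3LYP-D3(BJ)/def2-SVP, in e at the reactant end of the path, then at the transition state, then at the product end: H7 0.22, 0.13, 0.10; N7 -0.46, -0.27, -0.20; N6 -0.47, -0.29, -0.20; H6 0.24, 0.29, 0.33; O4 -0.35, -0.47, -0.54; C2 0.14, -0.08, -0.16.

Which atom has become more negative on the climb? The computed answer: among the named atoms C2 has become more negative by 0.22 e on the way to the transition state, more than any other. C2 is the carbonyl carbon, the atom that receives H7. It sits next to O4.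

Which atoms go the other way? Here among the named atoms N7 and N6 have become more positive on the way to the transition state, by 0.19 e and 0.18 e, more than any other. These are the two nitrogens, bonded to one another, each giving up one named hydrogen.

How far along is this change at the saddle point? By the same charges, most of the shift in charge on the named atoms is done by the transition state.

Now the bonds.

Reactant end of the path, transition state, product end: in that order, the Wiberg orders (IAO basis, at B3LYP-D3(BJ)/def2-SVP) of the bonds that change: C2-H7 0.00, 0.56, 0.95; O4-H6 0.00, 0.32, 0.81; H7-N7 0.93, 0.37, 0.01; H6-N6 0.93, 0.58, 0.06; N6-N7 1.04, 1.44, 2.03; C2-O4 1.98, 1.30, 1.01.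

I come back to my opening question. Among the four bonds to hydrogen, of the bonds that form or break, H7-N7, which breaks, has come furthest at the transition state, 61% of its change in bond order, and O4-H6, which forms, least, 39%. H7-N7 is the bond on the side of the ring that faces the carbon. O4-H6 is the bond on the oxygen side.

How high is the climb? The step has a 42.0 kcal/mol barrier in electronic energy above the separated molecules at ωB97M-V/def2-TZVP//B3LYP-D3(BJ)/def2-SVP in the gas phase.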